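`C[C:9]([CH:4]=[CH2:5])=[CH2:6].CO/[CH:1]=[CH:2]/[N+](=O)[O-]>>CO[C@@H:1]1[CH2:5][CH:4]=[C:9](C)[CH2:6][C@H:2]1[N+](=O)[O-]`

`Cl[C:9]([CH:4]=[CH2:5])=[CH2:6].CO/[CH:1]=[CH:2]/[N+](=O)[O-]>>CO[C@@H:1]1[CH2:5][CH:4]=[C:9](Cl)[CH2:6][C@H:2]1[N+](=O)[O-]`

Each of the two reactions drawn here, read from left to right, is a Diels-Alder reaction.

Common to both reactions is the dienophile, an alkene whose C1 carries a methoxy group and whose C2 carries a nitro group. Also common is the carbon skeleton of the diene, the chain C6, C9, C4, C5, with double bonds drawn at C9-C6 and C5-C4. In the methyl member and the chloro member alike, C5-C1 forms and C6-C2 forms in the same step. No bond breaks outright. As drawn, C1-C2 drops to a single bond, C5-C4 drops to a single bond, C9-C6 drops to a single bond, and C4-C9 rises to a double bond.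

The one group that is changed stands on C9: a methyl group in the methyl member, a chlorine atom in the chloro member. C9 is an inner carbon of the diene and forms no new bond to the dienophile; it is bonded directly to C6, one of the two diene carbons that do. Each product is a cyclohexene, its six-membered ring made up of C1, C5, C4, C9, C6 and C2, with the ring double bond at C4-C9. The varied group remains on C9, the methoxy group on C1 and the nitro group on C2, and C1 and C2 are stereocentres as drawn.

The numbers compared are electronic energies in the gas phase; at 1.0 kcal/mol or less a gap counts as too close to call; the two barriers have the same kind of zero: the separated molecules; one set of geometries, from B3LYP-D3(BJ)/def2-SVP, serves both levels. The barriers at B3LYP-D3(BJ)/def2-SVP are 16.4 kcal/mol for the methyl member and 14.9 kcal/mol for the chloro member: the two lie 1.5 kcal/mol apart, and the chloro member has the lower barrier. The methyl member's barrier stands at 21.0 kcal/mol and the chloro member's at 19.9 kcal/mol at B3LYP-D3(BJ)/def2-TZVP; the gap is 1.1 kcal/mol, and the lower barrier is the chloro member's. The change from B3LYP-D3(BJ)/def2-SVP to B3LYP-D3(BJ)/def2-TZVP moves the methyl member's barrier by +4.6 kcal/mol and the chloro member's by +5.0 kcal/mol; the gap, the chloro member's barrier less the methyl member's, goes from -1.5 kcal/mol to -1.1 kcal/mol: a move of 0.4 kcal/mol. Taking the counted pairs of the class together, 3,505 pairs of 3,749 reactions, the median size of a barrier's move is 4.1 kcal/mol, that of a gap's move 0.3 kcal/mol; 0.7 kcal/mol or less is the move of eight gaps in ten; 2,051 of the pairs have a gap that is called at B3LYP-D3(BJ)/def2-SVP: at B3LYP-D3(BJ)/def2-TZVP the order is kept in 1,809 of these, turned round in 2 and too close to call in 240; the count takes in this pair too. When a further pair of the class is taken up, what the gap is at B3LYP-D3(BJ)/def2-SVP serves as the estimate at B3LYP-D3(BJ)/def2-TZVP, and eight of ten stay within 0.7 kcal/mol of that; against a gap's 0.3 kcal/mol, a barrier's own median move is 4.1 kcal/mol: twice as much or more; these numbers leave aside how near either level comes to the truth. Worked on this pair: a move of 0.4 kcal/mol, within the allowance of 0.7 kcal/mol; and the order stands: the lower barrier is the chloro member's at B3LYP-D3(BJ)/def2-SVP and at B3LYP-D3(BJ)/def2-TZVP.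

How often such an estimate holds was counted on some computed cases of the class; for further cases it may hold less often.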